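Take nothing on trust, and start with what the drawing alone can show. One molecule is `C/[N+:8]([O-:3])=[CH:9]/c1cccs1`. N8 carries a methyl group and O3, with a positive formal charge on N8 and a negative formal charge on O3. C9 is doubly bonded to N8 and carries a hydrogen and a thiophene ring, attached through the ring carbon next to sulfur. The other molecule is `CC(=O)[C:2]#[CH:6]`. C2 carries an acetyl group, and C6, at the opposite end of the triple bond, carries a hydrogen.

The reaction as drawn is `C/[N+:8]([O-:3])=[CH:9]/c1cccs1.CC(=O)[C:2]#[CH:6]>>CC(=O)[C:2]1=[CH:6][C@@H:9](c2cccs2)[N:8](C)[O:3]1`. As drawn, from left to right, this step is a 1,3-dipolar cycloaddition of a nitrone to an alkyne.

The labels pair the atoms plainly: C9 goes with C6, and O3 goes with C2, the carbon bearing the acetyl group. Two bonds form, C9-C6 and O3-C2. The product holds a ring of five atoms. Its members, in order, are O3, N8, C9, C6 and C2. C9-N8 drops to a single bond, and C6-C2 is drawn triple on the left and double on the right.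

The drawing stops there, and everything further has to come from the calculation. The level is B3LYP-D3(BJ)/def2-SVP in the gas phase, the energies are given in electronic energy and a barrier is counted from the complex of the two partners, unless something else is named. The bond orders are of Wiberg's kind, in the IAO basis.

Where does the transition state lie? The transition state lies at 39% of the stretch of the path in which the bonds change. How close do C9 and C6 stand there, and how close O3 and C2? Once 39% of the stretch of the path in which the bonds change lies behind, the electronic energy at B3LYP-D3(BJ)/def2-SVP in the gas phase has come to 19.0 kcal/mol above the complex of the two partners; C9-C6 measures 2.03 Å (bond order 0.43), O3-C2 measures 2.20 Å (0.28).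

How high is that saddle point, counted properly? The climb comes out as a barrier of 19.0 kcal/mol at B3LYP-D3(BJ)/def2-SVP in the gas phase, in electronic energy, above the complex of the two partners. Beside it stands a barrier of 21.0 kcal/mol at ωB97M-V/def2-TZVP//B3LYP-D3(BJ)/def2-SVP in the gas phase, in electronic energy, above the complex of the two partners.

A sceptic looks at the two new bonds separately. Which of them has come further at the transition state? At the transition state, C9-C6 is further along than O3-C2. Is that transition state early or late? Early or late is judged here by the bond orders: on average the two forming bonds have come 35% of their way at the transition state (early under 40%, late over 60%), which makes it early; the place on the way, in per cent of the stretch, is a second measure.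

And over the whole path, do C9-C6 and O3-C2 change together, or one after the other? Along the path O3-C2 lags behind C9-C6. By how much does the timing of the two differ? C9-C6 has made half of its change by 43% of the stretch of the path in which the bonds change, and O3-C2 has made half of its change by 62% of that stretch. Along the path the bonds change in one stage.

One more check remains, on the same two atom pairs. What lengths do C9-C6 and O3-C2 reach at the far side of the stretch? Once 96% of the stretch of the path in which the bonds change lies behind, the electronic energy at B3LYP-D3(BJ)/def2-SVP in the gas phase has come to 17.1 kcal/mol below the complex of the two partners; C9-C6 measures 1.55 Å (bond order 0.95), O3-C2 measures 1.45 Å (0.95). The path goes on beyond the point at 96% of that stretch: the energy there is still 16.2 kcal/mol above the minimum at the product end of the path. The step has a reaction energy of -33.3 kcal/mol at B3LYP-D3(BJ)/def2-SVP in the gas phase, in electronic energy, between the minima at the two ends of the path.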